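Notes to self on one ring closure: nitrous oxide and an alkene that carries an imide on a short tether. The reaction as drawn is `[N-:9]=[N+:7]=[O:6].O=C1C=CC(=O)N1C[CH:4]=[CH2:2]>>O=C1C=CC(=O)N1C[C@H:4]1[O:6][N:7]=[N:9][CH2:2]1`.

Start with the alkene, `O=C1C=CC(=O)N1C[CH:4]=[CH2:2]`. C4 and C2 are the two carbons of its terminal double bond. C2 is a bare methylene end, with hydrogens and nothing else on it. C4 carries one hydrogen and a methylene link, and that link runs to the nitrogen of the imide ring. One methylene stands between C4 and the imide nitrogen, and two carbons stand between C2 and that nitrogen. The imide ring has five atoms as drawn: the nitrogen, two carbonyl carbons and the two carbons of its own double bond. None of those atoms carries a label, and the ring appears unchanged on the product side.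

The other partner, `[N-:9]=[N+:7]=[O:6]`, is a three-atom chain. O6 is at one end with no formal charge, N7 is in the middle with a formal plus charge, and N9 is at the other end with a formal minus charge. Neither end carries a substituent.

Which end meets which carbon? The product answers that, `O=C1C=CC(=O)N1C[C@H:4]1[O:6][N:7]=[N:9][CH2:2]1`: O6 is bonded to C4 and N9 is bonded to C2. The oxygen end sits on the carbon with the tether, and the nitrogen end sits on the bare methylene. Read round the new ring: C4, O6, N7, N9, C2 and back to C4, which makes five atoms. The double bond of this ring lies between N7 and N9, and the product is drawn with no formal charges. The imide stays outside the new ring, joined to C4 through the methylene link. Two bonds form in the same step, O6-C4 and N9-C2, and no bond breaks as drawn. At the saddle point the reacting atoms form a ring of five atoms.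

No structure was relaxed in a solvent: each number there rests on single points at the gas-phase geometries and is set against the gas phase; energies are electronic, at B3LYP-D3(BJ)/def2-SVP, the barrier counted from the complex of the two partners; 0.5 kcal/mol or less counts as about the same.

For this ring closure the calculation gives a barrier of 27.5 kcal/mol in the gas phase.

In acetonitrile the conductor-like model lowers the barrier by 0.8 kcal/mol and SMD lowers it by 1.4 kcal/mol.

In toluene the conductor-like model lowers the barrier by 0.4 kcal/mol and SMD lowers it by 0.6 kcal/mol: the first counts as about the same as in the gas phase.

Between the two solvents in the conductor-like model the barrier differs by 0.4 kcal/mol, which counts as about the same.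

Charges are IAO charges.

The labelled atoms are O6, N7 and N9 of the three-atom chain and C4 and C2 of the alkene: O6-C4 and N9-C2 form, O6-N7 and C4-C2 each drop to a single bond, and N9-N7 is drawn double on both sides.

The labelled atoms bear 0.27 e less charge, whatever its sign, at the transition state than at the reactant end of the path.

Of every 100 steps computed alike whose labelled atoms bear over 0.10 e less charge, signs aside, at the transition state, acetonitrile in the conductor-like model lowers the barrier in 31, leaves it about the same in 36 and raises it in 33: this step is one of the 31 with the lower barrier; in SMD acetonitrile lowers this step's barrier.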